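This case is best read from the reactant end of the path, where every bond of the starting molecule is intact. That molecule is `COC[C@@H:6]1[CH2:9][N:3]1[N:5]=O`. Its three-membered ring is made of N3, C6 and C9. N3 carries a third bond, to N5, and N5 is doubly bonded to an oxygen: a nitroso group on the ring nitrogen. C6 is a stereocentre and bears a methoxymethyl chain, while C9 is a plain methylene carbon. The step as drawn is `COC[C@@H:6]1[CH2:9][N:3]1[N:5]=O>>COC[CH:6]=[CH2:9].O=[N+:5]=[N-:3]`. The step drawn here, read from left to right, is a cheletropic loss of nitrous oxide from an N-nitrosoaziridine.

Reading across the arrow, two bonds break, C6-N3 and C9-N3, and both belong to the ring. C6-C9, the third side of that ring, rises to a double bond, which leaves `C=CCOC` with its methoxymethyl chain untouched and its stereocentre gone. N3-N5 rises to a double bond as well. In `[N-:3]=[N+:5]=O` N5 stands between N3 and the oxygen, with a formal positive charge on N5 and a formal negative charge on N3. Those structures name the bonds in play; how high the climb is and how the two breakings are spaced are matters for the calculation.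

What follows is electronic energy at B3LYP-D3(BJ)/def2-SVP in the gas phase wherever nothing else is named, with each barrier counted from the minimum at the reactant end of the path. The bond orders are of Wiberg's kind, in the IAO basis.

On the computed path the eye goes to C6-N3 and C9-N3, the two ring bonds at N3: at 1% of the stretch of the path in which the bonds change the electronic energy at B3LYP-D3(BJ)/def2-SVP in the gas phase is 11.2 kcal/mol above the minimum at the reactant end of the path, with C6-N3 at 1.50 Å (bond order 0.90), C9-N3 at 1.49 Å (0.91). Where on the way does the transition state lie? The transition state lies at 46% of the stretch of the path in which the bonds change. How high does it stand? The calculation finds a barrier of 24.6 kcal/mol in electronic energy above the minimum at the reactant end of the path at B3LYP-D3(BJ)/def2-SVP in the gas phase. Beside it stands a barrier of 27.7 kcal/mol in electronic energy above the minimum at the reactant end of the path at ωB97M-V/def2-TZVP//B3LYP-D3(BJ)/def2-SVP in the gas phase. How far have the bond changes come at that point? Judged by how far the bond changes have come at the transition state, 44% on average (under 40% early, over 60% late), the transition state is central; the per cent of the stretch says where it lies on the way, which is another measure.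

The ring bonds at N3 can now be taken one at a time. Do C6-N3 and C9-N3 change together or one after the other? Along the path C9-N3 lags behind C6-N3. Which of the two has come further at the transition state? At the transition state, C6-N3 is further along than C9-N3. Each bond has its own midpoint on the computed path: C6-N3 is half changed at 40% of the stretch of the path in which the bonds change, and C9-N3 is half changed at 60% of that stretch. Along the path the bonds change in one stage.

To close, attention returns to N3 and its ring partners, C6 and C9: at 97% of the stretch of the path in which the bonds change the electronic energy at B3LYP-D3(BJ)/def2-SVP in the gas phase is 0.1 kcal/mol above the minimum at the reactant end of the path, with C6-N3 at 2.55 Å (bond order 0.03), C9-N3 at 2.23 Å (0.09). The point at 97% of that stretch is not the path's end: its energy stands 24.5 kcal/mol above the minimum at the product end of the path. The step as a whole comes out with a reaction energy of -24.4 kcal/mol in electronic energy between the minima at the two ends of the path at B3LYP-D3(BJ)/def2-SVP in the gas phase.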